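Let us start with the ring in which the bonds change. Follow the atoms round in `c1cc([C@@H:3]([CH2:6][CH:8]=[CH2:4])[CH:2]=[CH2:7])co1`: C3, C2, C7, C4, C8, C6, and back to C3. That is the ring of six reacting atoms, and at the transition state it takes the chair shape. What happens inside it? C4-C7 forms between the two terminal methylene ends. C6-C3 breaks, and with it the furan-bearing carbon C3 is cut free of the allyl arm. C3-C2 rises to a double bond. C8-C6 rises to a double bond as well. C2-C7 drops to a single bond. C4-C8 drops to a single bond too. You end with `c1cc(/[CH:3]=[CH:2]/[CH2:7][CH2:4][CH:8]=[CH2:6])co1`, where the new double bond stands next to the furan ring.

How high is the saddle point, and does the answer depend on the kind of energy you quote? You need a convention ahead of any number. Here it is: barriers are counted from the reactant at its lowest located minimum; unless something else is named they are given in electronic energy, in the gas phase, at ωB97M-V/def2-TZVP//B3LYP-D3(BJ)/def2-SVP. On that footing the chair transition state has a barrier in electronic energy above the reactant at its lowest located minimum at ωB97M-V/def2-TZVP//B3LYP-D3(BJ)/def2-SVP in the gas phase that comes to 35.8 kcal/mol.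

Now walk through the kinds of energy one at a time. What does zero-point energy do? In the frequency calculation, going from electronic energy to electronic energy with zero-point energy at B3LYP-D3(BJ)/def2-SVP in the gas phase moves the barrier, counted from the reactant at its lowest located minimum, by 0.7 kcal/mol, which counts as about the same. Next comes the enthalpy. The enthalpy of activation is the difference in heat content between saddle point and reactant, thermal energy of the vibrations, rotations and translations included. For this step, going from electronic energy to enthalpy at B3LYP-D3(BJ)/def2-SVP in the gas phase lowers the barrier, counted from the reactant at its lowest located minimum, by 1.5 kcal/mol. And the free energy? With every mode taken as harmonic, going from electronic energy to free energy (harmonic, 1 atm) at B3LYP-D3(BJ)/def2-SVP in the gas phase moves the barrier, counted from the reactant at its lowest located minimum, by 1.0 kcal/mol, which counts as about the same. Which number do you get once the low modes are treated after Grimme? The computed result is a barrier in free energy (low modes after Grimme, 1 atm) above the reactant at its lowest located minimum at ωB97M-V/def2-TZVP//B3LYP-D3(BJ)/def2-SVP in the gas phase that comes to 36.1 kcal/mol. What remains is the standard state, and there the same saddle point has a barrier in free energy (low modes after Grimme, 1 M) above the reactant at its lowest located minimum at ωB97M-V/def2-TZVP//B3LYP-D3(BJ)/def2-SVP in the gas phase that comes to 36.1 kcal/mol.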